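How high is the barrier to turning the dichlorophenyl ring past the ring it sits on? Start with the drawing. `[Cl:7][c:1]1ccc[c:2]([Cl:11])[c:6]1-[c:4]1[n:10](-[c:3]2[cH:5]cc(-c3cc(S(=O)(C)=O)ccc3)cc2)[cH:8]c(C(C)(C)O)[n:9]1` The bond C4-C6 joins a five-membered ring holding N9 and N10 to a benzene ring bearing Cl7 and Cl11, and this bond is the moving part. The motion is a turn about the bond that joins two aromatic rings, by way of the flat form. N10 carries a further benzene ring, which in turn bears a third benzene ring with a methylsulfonyl group. Of the four atoms beside the axis, C1 bears a chlorine, C2 bears a chlorine, N10 bears an aryl ring and N9 is bare. Going through the plane brings N10 past C2 and N9 past C1. The source of coordinates and energies is the neural network potential OrbMol v2. Before any of that was run, a forecaster worked from the drawing alone.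

The forecaster reasoned that with chlorine on both ortho positions, any flat arrangement was costly. Cl7 was pushed towards N9, a contact the forecaster judged modest yet repulsive, with the chlorine and nitrogen lone pairs opposing each other. Cl11 was driven towards N10, whose aryl ring was pictured as turning roughly perpendicular to the five-membered ring, placing C3 and its ortho edge right against Cl11, and the forecaster took this as the dominant clash. The forecaster also thought that the five-membered ring splayed its substituents outward and relieved some strain, while C4-C6 could bend in-plane towards N9 and the aryl group on N10 could lean away. That picture suggested a heavily ortho-substituted biaryl softened by the wider angles. For the start, the forecaster judged that conjugation could not compete with the chlorines, yet a modest offset from perpendicular let the dichlorophenyl ring stack slightly against the aryl ring on N10.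

Now the calculation. Barriers start from the starting form, as gas-phase electronic energy, if nothing else is said. The passage costs a 25.0 kcal/mol barrier in electronic energy. A single initial conformer stands behind the barrier. The guess for the barrier in electronic energy, 21.0 kcal/mol, came out 4.0 kcal/mol too low. The same path carries a free energy barrier of 25.3 kcal/mol at 298 K (Grimme's treatment of low modes). The end minus the start is 0.1 kcal/mol in electronic energy, too little to call one the lower, and in free energy at 298 K the end lies at 0.1 kcal/mol against the start.

Turn next to the geometry. The twist of one ring against the other is about 80° in the form it leaves, 6° at the saddle point and about 80° in the form it reaches. The guess for the twist at the start, 73°, lay about 7° too narrow. The torsion N10-C4-C6-C1 measures 176° at the transition state. Where N10 passes C2, the nearest approach is C3···Cl11 at 2.86 Å. At the saddle point, where N9 meets C1, N9···Cl7 is down to 2.74 Å. N10-C3 turns as well on the way. At the saddle point C4-C6 stands at 1.50 Å; it is 1.48 Å in the form it leaves and 1.48 Å in the form it reaches. The potential aims to copy ωB97M-V with def2-TZVPD. In the form it leaves the angle C4-C6-C1 is 122°, at the transition state 120°, in the form it reaches 122°. One ring is symmetric about the axis in the drawing, so a turn in the opposite sense brings equivalent atoms together; it was not computed.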